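The step is drawn as `c1cc(ccc1-c1c(/C=C/C(=O)[C:2](=O)[O-:8])cn(-c2ccccc2)n1)Br.[CH3:5][Cl:9]>>c1ccc(cc1)-n1cc(/C=C/C(=O)[C:2]([O:8][CH3:5])=O)c(-c2ccc(Br)cc2)n1.[Cl-:9]`. In the substrate, O8 carries the formal negative charge and sits on C2, which also bears a doubly bonded oxygen and is joined to a ketone carbon. Beyond the ketone lie an alkene and a five-membered ring with two nitrogens. In the chloromethane, C5 carries three hydrogens and Cl9.

What happens here is an SN2 attack on an alkyl halide by a carboxylate. O8-C5 forms and C5-Cl9 breaks. In the product, O8 is bonded to C5 and Cl9 stands alone as chloride.

How high is the barrier of this step? Is one number enough to answer that, or does the answer depend on the kind of energy and on the zero of the count?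

For what comes below, barriers start from the separate molecules, in gas-phase electronic energy, except where stated. A neural network potential named OrbMol v2 supplied the geometries and energies. The calculation places at this saddle point a 7.7 kcal/mol barrier, in electronic energy, above the isolated molecules. The barrier rests on a single initial conformer.

What changes when the kind of energy changes? The treatment of low modes after Grimme gives each vibration an entropy between that of a harmonic oscillator and that of a free rotor, closer to the rotor the softer the vibration, while zero-point energy and enthalpy stay harmonic. The same saddle point then carries a 20.0 kcal/mol barrier, in free energy (Grimme's treatment of low modes, 298 K, 1 atm), above the separate molecules. The barrier counted from the separate molecules rises by 12.3 kcal/mol when free energy is used instead of electronic energy.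

Where does the zero lie for two partners, and how much does that choice matter? Counting from the partners' complex instead of the isolated molecules puts 10.3 kcal/mol on the electronic barrier. The saddle point there carries an 18.0 kcal/mol barrier, in electronic energy, above the partners' complex. In free energy the figure is a 19.4 kcal/mol barrier, in free energy, above the two partners' complex. The potential was trained to match ωB97M-V with def2-TZVPD.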